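Take the bonds that have to be made and broken in `C[C:7]1=[C:1](c2ccc(F)cc2)[CH2:11][CH:9]=[CH:5][CH2:8]1>>C[c:7]1[c:1](-c2ccc(F)cc2)[cH:11][cH:9][cH:5][cH:8]1.[H][H]`: H11-H8 forms, while H11-C11 and C8-H8 break. As drawn, from left to right, this step is a loss of dihydrogen from a cyclohexa-1,4-diene to an arene. What do you have on the left? You have a six-membered ring whose double bonds are C1-C7 and C5-C9, with C11 and C8 as its methylene carbons, opposite each other in the ring. C11 bears H11 and a second hydrogen, and its ring neighbours are C1 and C9. C8 bears H8 and a second hydrogen, and its ring neighbours are C7 and C5. What else is on that ring? C7 carries a methyl group, and C1 carries a phenyl ring with a fluorine para to the link. And on the right? You have two molecules. One is dihydrogen, made of H11 and H8. The other is a benzene ring with the methyl group on C7 and the fluorophenyl group on the neighbouring C1, and C11 and C8 are now ring carbons with one hydrogen each. In that ring, C11-C1, C11-C9, C7-C8 and C8-C5, drawn single on the left, gain double-bond character.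

One set of geometries, optimised at B3LYP-D3(BJ)/def2-SVP, serves both levels; electronic energies in the gas phase are used throughout; each reaction energy is taken between the separate, relaxed molecules of the two sides. From B3LYP-D3(BJ)/def2-SVP to ωB97M-V/def2-TZVP this step's reaction energy goes from -1.2 kcal/mol to 1.6 kcal/mol; the shift is +2.8 kcal/mol; so the reaction energy changes sign with the level. Among the 117 steps counted for this class, the median shift is +2.7 kcal/mol, with eight of ten between +2.3 kcal/mol and +3.5 kcal/mol; among those counted, this step lies inside that span. For a further step in this class, its reaction energy at B3LYP-D3(BJ)/def2-SVP plus 2.7 kcal/mol stands for the one at ωB97M-V/def2-TZVP, with a margin of 0.8 kcal/mol, as far as that span reaches from the median; such a margin covers the move from one level to the other and says nothing of the error left at the second. For this step the rule yields -1.2 kcal/mol plus 2.7 kcal/mol, that is 1.5 kcal/mol; at ωB97M-V/def2-TZVP the calculation gives 1.6 kcal/mol; the difference, 0.1 kcal/mol, is inside the margin.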